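How do these two molecules close their ring: one bond at a time, or both at once?

Which of the two new bonds has come further at the transition state? That is the sharper form of your question, and we can reach it patiently from the drawing: `COC(=O)[N-:9][N+:2](C)=[CH2:1].Fc1ccc([C:4]#[CH:7])cc1>>COC(=O)[N:9]1[N:2](C)[CH2:1][CH:7]=[C:4]1c1ccc(F)cc1`.

The step drawn here, read from left to right, is a 1,3-dipolar cycloaddition of an azomethine imine to an alkyne.

Partner A is `[CH2:1]=[N+:2](C)[N-:9]C(=O)OC`, which bears C1, N2 and N9, and partner B is `[CH:7]#[C:4]c1ccc(F)cc1`, which bears C4 and C7.

Look at the reacting atoms in partner A. C1 is a methylene end, doubly bonded to N2. N2 carries a formal plus charge and a methyl group. N9 carries the formal minus charge and the methyl ester group. In partner B, C7 is the terminal alkyne carbon with its hydrogen, and C4 bears the fluorophenyl ring.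

Two bonds form in the same step: C1-C7 and N9-C4. In the product, C1-N2 drops to a single bond and C7-C4 drops to a double bond. The product holds a five-membered ring.

That leaves three open questions. How far has each new bond come at the transition state? Does one partner hand electrons to the other? What does it cost to bend each partner into shape?

Start with the path itself: the path has a single stage. Its saddle point has a single imaginary frequency of 346i cm-1. The optimised structure there has 2.16 Å for C1-C7 and 2.53 Å for N9-C4 at the transition state. At the other end of the path stand a C1-C7 distance of 1.51 Å at the product end of the path and an N9-C4 distance of 1.43 Å.

Distances alone give only part of the answer, so we turn to bond orders. The charges are IAO charges and the bond orders are of Wiberg's kind, in the IAO basis, at B3LYP-D3(BJ)/def2-SVP. How far has each new bond come by this point? The bond order of N9-C4 at the transition state, 0.16, is smaller than that of C1-C7, 0.34. In terms of progress, C1-C7 stands at 34% of its change in bond order at the transition state, and N9-C4 stands at 15% of its change in bond order. Along the path N9-C4 lags behind C1-C7. The imaginary mode tells of the same pair: of the stretching of the two forming bonds in the imaginary mode, C1-C7 makes up 87%. Where does this point lie between the two ends? On average the two forming bonds stand at 24% of their change in bond order at the transition state, and the transition state is early.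

Now the electrons. The transition state carries a net charge of 0.02 e on partner A at the transition state and a net charge of -0.02 e on partner B at the transition state. On the orbital side, the gap from the HOMO of partner A to the LUMO of partner B at B3LYP-D3(BJ)/def2-SVP, 4.9 eV, and the gap from the HOMO of partner B to the LUMO of partner A at B3LYP-D3(BJ)/def2-SVP, 4.9 eV, are about the same.

For the energies we need one convention: unless something else is named, an energy here is a free energy (low modes after Grimme, 1 M) at ωB97M-V/def2-TZVP on geometries from B3LYP-D3(BJ)/def2-SVP in the gas phase, and a barrier is counted from the separated molecules. The bending has its price, and the electronic distortion energy of partner A at B3LYP-D3(BJ)/def2-SVP in the gas phase, 8.5 kcal/mol, is larger than that of partner B, 7.2 kcal/mol. Next comes an electronic interaction energy of -15.6 kcal/mol between the two distorted partners at the transition state at B3LYP-D3(BJ)/def2-SVP in the gas phase.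

How high is the climb, then? The step has a barrier in free energy (low modes after Grimme, 1 M) above the separated molecules at ωB97M-V/def2-TZVP//B3LYP-D3(BJ)/def2-SVP in the gas phase that comes to 18.8 kcal/mol.

And where does it end? The calculation closes the step with a reaction energy in free energy (low modes after Grimme, 1 M) between the separate, relaxed molecules of the two sides at ωB97M-V/def2-TZVP//B3LYP-D3(BJ)/def2-SVP in the gas phase that comes to -49.2 kcal/mol.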